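A: What happens, bond by bond, in `C[CH:3]=[N+:8]=[N-:9].CC/[CH:7]=[CH:2]/C>>CC[C@H:7]1[N:9]=[N:8][C@@H:3](C)[C@@H:2]1C`?

B: Start with the ring of five atoms in which the bonds change: C3, N8, N9, C7 and C2. Three of them come from the diazo compound and two from the alkene, so take the molecules in turn. In the diazo compound, C3 carries a methyl group and a double bond to N8. N8 bears a formal positive charge, and N9, at the end of the chain, bears a formal negative charge. In the alkene, C7 carries an ethyl group, C2 carries a methyl group, and a double bond joins the two carbons.

As drawn, from left to right, this step is a 1,3-dipolar cycloaddition of a diazo compound to an alkene.

Now read the right-hand side of the arrow. The ring is closed there: C7 is bonded to N9, N9 to N8, N8 to C3, C3 to C2 and C2 to C7. Two bonds form: C3-C2 and N9-C7. C3-N8 drops to a single bond, and C2-C7 drops to a single bond. N8-N9 is drawn as a double bond on both sides of the arrow. The ethyl group stays on C7, and the methyl groups stay on C3 and C2. The formal charges on N8 and N9 are gone from the drawing of the product.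

That is all the drawing can tell you. It leaves open what the step costs in energy and where on the path its transition state stands, so we need the calculation now. For the energies, unless something else is named, barriers are counted from the complex of the two partners and given in electronic energy, in the gas phase, at B3LYP-D3(BJ)/def2-SVP. For the bonds, charges are IAO charges and bond orders are Wiberg bond orders in the IAO basis.

How high is the barrier? The calculation gives a barrier that comes to 16.9 kcal/mol above the complex of the two partners, in electronic energy at B3LYP-D3(BJ)/def2-SVP in the gas phase. Beside it stands a barrier that comes to 19.4 kcal/mol above the complex of the two partners, in electronic energy at ωB97M-V/def2-TZVP//B3LYP-D3(BJ)/def2-SVP in the gas phase.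

Where on the path does the transition state lie? 37% into the stretch of the path in which the bonds change, the electronic energy at B3LYP-D3(BJ)/def2-SVP in the gas phase stands at 16.9 kcal/mol above the complex of the two partners; C3-C2 is 2.25 Å long (bond order 0.34), N9-C7 is 2.30 Å long (0.29). Put as a share of the stretch, 37% of the stretch of the path in which the bonds change lies before the transition state.

And how far have the two forming bonds come at that point? At the transition state the two forming bonds stand, on average, at 32% of their change in bond order; under 40% counts as early and over 60% as late, so it is early; the per cent of the stretch measures something else, the place on the way. The path has a single stage.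

Now turn to C3-C2 and N9-C7, the two new bonds. 51% into the stretch of the path in which the bonds change, the electronic energy at B3LYP-D3(BJ)/def2-SVP in the gas phase stands at 13.7 kcal/mol above the complex of the two partners; C3-C2 is 2.07 Å long (bond order 0.56), N9-C7 is 2.17 Å long (0.47).

Those same two labels, C3-C2 and N9-C7, are the ones to read at the next stop as well. 97% into that stretch the energy stands at -22.1 kcal/mol; C3-C2 is 1.60 Å long (bond order 0.95), N9-C7 is 1.68 Å long (0.87).

From the point at 97% of that stretch the energy has 9.1 kcal/mol yet to fall to the minimum at the product end of the path. The calculation arrives at a -31.2 kcal/mol reaction energy between the minima at the two ends of the path, in electronic energy at B3LYP-D3(BJ)/def2-SVP in the gas phase. With the geometries unchanged, a better level, ωB97M-V/def2-TZVP, gives this step a reaction energy of -38.6 kcal/mol.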